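We put the step on the board: `[c:4]12ccccc2C(=O)N(CCC)[C@@H](c2cnc(O[C@H]3CC[C@H](CC3)C)nc2)[CH:9]1.N#C[CH:5]=[CH2:2]>>C1(N([C@H]([C@@H:9]([c:4]2c1cccc2)[CH2:2][CH:5]C#N)c1cnc(nc1)O[C@H]1CC[C@@H](C)CC1)CCC)=O`.

The forecaster thought of C9 as a secondary benzylic radical center held inside the six-membered lactam ring. It reasoned that attack at the unsubstituted terminal carbon C2 would be favourable, since that would place the new unpaired electron on C5 beside the cyano group.

As drawn, the step is an addition of a carbon radical to an alkene with an acceptor group.

From the structures one would expect the attacking radical to be strongly delocalised into the fused ring, and that stabilisation should be lost as C9 pyramidalises. The forecaster reasoned that the new radical would gain only moderate help from the cyano group while a carbon-carbon sigma bond replaced a pi bond. It concluded that the step should release a moderate amount of energy and should face a real barrier. Some help should come from polar effects, with a mildly nucleophilic benzylic radical meeting an electron-poor alkene. The forecaster expected the carbonyl on the arene and the pyrimidine ring on the neighbouring carbon to reduce that nucleophilicity. The forecaster pictured the acrylonitrile docked against the large aromatic surface of the substrate. It reasoned that part of this attraction would be lost at the transition state and that this loss should raise the barrier. The forecaster judged that the stabilised benzylic radical and the moderate energy release should set the C9-C2 separation at the saddle point.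

Now we turn to the calculation. On the board, C9-C2 forms and C2-C5 drops to a single bond.

Behind coordinates and energies stands OrbMol v2 (a neural network potential). Values are gas-phase electronic energy, measured from the complex of the two partners.

For the addition of the radical to the alkene, the computation returns a barrier of 11.8 kcal/mol. The blind forecast of 11.0 kcal/mol for the barrier lay 0.8 kcal/mol too low. One conformer and arrangement of the partners was followed, and a lower one may exist.

Across the whole step we have a -14.2 kcal/mol reaction energy from the first minimum to the last.

Let us look at the carbon-carbon bond of the alkene, where the three pictures give C2-C5 of length 1.33 Å at the start of the path, a C2-C5 distance of 1.37 Å at the saddle point and a C2-C5 distance of 1.49 Å in the path's last minimum. The bond that joins C9 to the ring at C4 shows C4-C9 measuring 1.39 Å at the reactant end of the path, a C4-C9 distance of 1.43 Å at the saddle point and a C4-C9 distance of 1.50 Å at the end of the path.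

That leaves the new bond on our board. Here the optimised structures have C9-C2 measuring 1.55 Å at the end of the path and a C9-C2 distance of 2.19 Å at the transition state. The guess of 2.25 Å for C9-C2 lay 0.06 Å too long. The potential approximates ωB97M-V with def2-TZVPD.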